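`O=c1cc(-c2c[c:1]([I:5])c(Br)[nH]2)oc2ccccc12.[Cu:4]<-1(<-[NH:2](C)CC[NH]1C)[N:6]1CCCC1=[O:3]`

Next to Cu4 sit the ring nitrogen N6, whose ring also carries the carbonyl oxygen O3, and the amine nitrogens of the chelating diamine, one of which holds H2. The partner is an iodobromopyrrole bearing a chromone group, with iodine I5 on C1 of the pyrrole ring, and bromine on the neighbouring ring carbon. Here is the whole step, iodobromopyrrole and copper complex going to the copper aryl iodide: `O=c1cc(-c2c[c:1]([I:5])c(Br)[nH]2)oc2ccccc12.[Cu:4]<-1(<-[NH:2](C)CC[NH]1C)[N:6]1CCCC1=[O:3]>>[Cu:4]<-1([I:5])([c:1]2cc([nH]c2Br)-c2cc(c3c(cccc3)o2)=O)([N:6]2CCCC2=[O:3])<-[NH:2](CC[NH]1C)C`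

The drawing shows an oxidative addition of an aryl halide to a neutral copper complex. By the drawing, Cu4-C1 and Cu4-I5 form while C1-I5 breaks. The geometries and energies were computed with OrbMol v2 (a neural network potential). At the start Cu4 holds dimethylethylenediamine and a deprotonated pyrrolidinone. At the start the two drawn molecules lie together as one complex. The aryl halide is not yet bound to Cu4 at the start, and its approach is part of the climb.

The drawing leaves me with a few questions. How far has C1-I5 stretched at the saddle point? Does Cu4 already hold both C1 and I5 there? What happens to the angle at Cu4 between C1 and I5, and to the link from Cu4 to N6? Does the contact between H2 and O3 survive the whole way? And what does the climb cost?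

Start with the atoms that move. C1-I5 comes to 2.41 Å at the saddle point, against 2.06 Å in the first minimum and 2.96 Å in the second minimum. Cu4-C1 is 1.99 Å at the saddle and 1.89 Å in the second minimum. At the transition state Cu4-I5 is 2.50 Å, in the second minimum 2.47 Å. Now the angles at the metal. The angle C1-Cu4-I5 is 64° at the saddle point and 84° in the second minimum. At the transition state the angle N6-Cu4-C1 is 93°, in the second minimum 86°. Then the amide side. At the saddle point Cu4-N6 is 2.00 Å, in the second minimum 1.92 Å. Last, the contact between the amine hydrogen and the carbonyl oxygen. In the first minimum the contact H2···O3 is 1.9 Å, at the transition state 1.8 Å, in the second minimum 1.8 Å.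

On to the energies. OrbMol v2 imitates ωB97M-V/def2-TZVPD, and a small network trained at that level on like steps corrected the electronic energies. All three points were treated as singlets. Gas-phase electronic energy is meant, counted from the starting form, unless said otherwise. The climb costs an 18.0 kcal/mol barrier in electronic energy. The start is one located arrangement of the partners, in one conformer, which need not be the lowest. Next to it stands a free energy barrier of 17.1 kcal/mol at 298 K and one atmosphere (low modes after Grimme). Thermal terms stem from the potential without the correction. Counted from the start, the final form is 13.9 kcal/mol higher in electronic energy. In free energy at 298 K the end lies at 12.7 kcal/mol against the start. The other steps of the cycle were left out. Copper holds one nitrogen of the chelating ligand only loosely at the end of this step.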